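`C[N+:6](C)([C@@H:1](CCCC#N)[CH3:7])[O-:8]>>N#CCCC[CH:1]=[CH2:7].C[N:6](C)[OH:8]`

`C[N+:6](C)([C@@H:1](CCc1ccco1)[CH3:7])[O-:8]>>c1coc(CC[CH:1]=[CH2:7])c1.C[N:6](C)[OH:8]`

The two reactions drawn here belong to one class: read from left to right, each is a Cope elimination.

The single change between the two structures is the group at the end of the side chain: the cyanomethyl member carries a methylene bearing a cyano group there, the 2-furyl member a five-membered furan ring, joined through the carbon beside the ring oxygen. Each reactant is a tertiary amine oxide: N6 bears two methyl groups, the oxygen O8 and the secondary carbon C1, with a formal positive charge on N6 and a formal negative charge on O8. C1 is a stereocentre and carries one hydrogen, the methyl carbon C7 and the side chain. In both reactions O8 takes the hydrogen H7 from C7: H7-O8 forms, while H7-C7 and C1-N6 break, and C7-C1 rises to a double bond. Two methylene groups separate the changed group from C1, so it sits on no atom that gains or loses a bond and on no neighbour of such an atom. The products are a terminal alkene, with the cyano group or the furan ring still in place on its chain, and dimethylhydroxylamine, the same in both reactions, with the former H7 now on O8.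

The energies at both levels rest on the geometries optimised at B3LYP-D3(BJ)/def2-SVP; gaps of 1.0 kcal/mol or less are left uncalled; a barrier means, for both members, the height above the reactant at its lowest located minimum; the numbers compared are electronic energies in the gas phase.

The barriers at B3LYP-D3(BJ)/def2-SVP are 17.4 kcal/mol for the cyanomethyl member and 19.1 kcal/mol for the 2-furyl member: the two lie 1.7 kcal/mol apart, and the cyanomethyl member has the lower barrier.

At ωB97M-V/def2-TZVP the calculation gives 26.6 kcal/mol for the cyanomethyl member and 26.4 kcal/mol for the 2-furyl member; at 0.2 kcal/mol apart the two are too close to call.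

Set against B3LYP-D3(BJ)/def2-SVP, ωB97M-V/def2-TZVP moves the cyanomethyl member's barrier by +9.2 kcal/mol and the 2-furyl member's by +7.3 kcal/mol: the gap (the 2-furyl member's barrier less the cyanomethyl member's) goes from +1.7 kcal/mol to -0.2 kcal/mol and so moves by 1.9 kcal/mol.

Among 64 counted pairs that 80 reactions of the class form, the same change of level moves a barrier by 9.1 kcal/mol in the median and a pair's gap by 1.9 kcal/mol, sizes without sign; eight of ten gaps move by 2.8 kcal/mol or less; the order that is called at B3LYP-D3(BJ)/def2-SVP, in 56 pairs, stands at ωB97M-V/def2-TZVP in 42, is turned round in none and is too close to call in 14; the class's count takes in this pair too.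

With a further pair of the class in view, the gap at B3LYP-D3(BJ)/def2-SVP stands for the gap at ωB97M-V/def2-TZVP, give or take 2.8 kcal/mol in eight cases of ten; the barriers themselves move at least twice as far: 9.1 kcal/mol in the median against 1.9 kcal/mol; what is counted is what the change of level does to a pair's gap, not the error of either level.

Here the gap moves by 1.9 kcal/mol, which is within the allowance of 2.8 kcal/mol; the cyanomethyl member has the lower barrier at B3LYP-D3(BJ)/def2-SVP; at ωB97M-V/def2-TZVP the two are too close to call.

How often such an estimate holds was counted on some computed cases of the class; for further cases it may hold less often.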